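First thought on seeing the two structures: the forecaster pictured a concerted cycloaddition with the nitro group as the three-atom component and acetylene as the two-carbon component.

Before going on, the cast. Partner A is `[O:8]=[N+:2]([O-:1])C(F)(F)F`, which bears O1, N2 and O8, and partner B is `[CH:5]#[CH:7]`, which bears C5 and C7. N2 carries the trifluoromethyl group and both oxygens, O1 and O8, and it has a formal positive charge, with a formal negative charge on O1. C5-C7 is a triple bond, each carbon bearing one hydrogen. In the drawn product O8-C5 and O1-C7 are new bonds, so a ring of five atoms closes: N2, O8, C5, C7, O1. O8-N2 drops to a single bond, the formal charges are gone, and C5 and C7 are joined by a double bond inside the ring.

Now the height of the barrier, still from the drawings alone. The forecaster judged the nitro group a reluctant dipole with tightly held oxygens and strong nitrogen-oxygen bonds. It reasoned that acetylene would be an unactivated alkyne and that the orbital match would be poor in both directions. The forecaster thought the trifluoromethyl group should make the nitro group only a slightly better electron acceptor. It expected a product with two weak nitrogen-oxygen bonds and little stabilization, so that the reaction would gain little. The forecaster concluded that the barrier should carry all of these handicaps.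

Then the geometry. The forecaster reasoned that the symmetric alkyne and the two equivalent oxygens should give two forming carbon-oxygen bonds of equal length. It expected a transition state roughly midway along the path, given that small gain. The new bonds would be somewhat shorter there than in facile cycloadditions of good dipoles, the forecaster argued.

On to the calculation, and lengths come first. How long are the two new contacts at the top of the path? The saddle point shows O8-C5 measuring 1.96 Å at the transition state. On this length, the forecast of 2.10 Å for O8-C5 was 0.14 Å too long, which counts as a hit. The other contact comes with O1-C7 measuring 1.96 Å. The forecast of 2.10 Å for O1-C7 was 0.14 Å too long, which counts as a hit. For scale, the ring ends up with O8-C5 measuring 1.39 Å at the product end of the path and O1-C7 measuring 1.39 Å.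

How far have the bonds come at that point? A note on terms: bond orders are Wiberg bond orders in the IAO basis and charges are IAO charges, at B3LYP-D3(BJ)/def2-SVP. The new contacts carry a bond order of 0.42 for O8-C5 at the transition state and a bond order of 0.42 for O1-C7. On average the two forming bonds stand at 42% of their change in bond order. The nitro side shows a bond order of 1.28 for O8-N2 and a bond order of 1.28 for N2-O1, and the alkyne side a bond order of 2.44 for C5-C7. The two new contacts have a synchronicity of 1.00 at the transition state. Along the path the bonds change in one stage, and along the path O1-C7 and O8-C5 change together. The blind forecast that the transition state would be central holds: this is a central transition state.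

Next, what moves between the two molecules on the way up: partner A has taken up 0.17 e of charge at the transition state, and partner B has given up 0.17 e of charge at the transition state.

Energies remain. One convention for my later self: barriers are counted from the separated molecules; unless something else is named they are given in electronic energy, in the gas phase, at ωB97M-V/def2-TZVP//B3LYP-D3(BJ)/def2-SVP. For the whole step the calculation has a -31.7 kcal/mol reaction energy in electronic energy between the separate, relaxed molecules of the two sides at ωB97M-V/def2-TZVP//B3LYP-D3(BJ)/def2-SVP in the gas phase. At this level the reaction releases more energy than the small gain the forecaster expected. Where does the cost of reaching the top go? The electronic distortion energy of partner A at B3LYP-D3(BJ)/def2-SVP in the gas phase, 19.5 kcal/mol, is larger than that of partner B, 9.5 kcal/mol. The 19.5 kcal/mol of electronic energy to distort partner A, the 9.5 kcal/mol of electronic energy to distort partner B and the electronic interaction energy of -9.8 kcal/mol between them add up to the barrier of 19.2 kcal/mol in electronic energy above the separated molecules at B3LYP-D3(BJ)/def2-SVP in the gas phase. And how high is the climb? It comes out as a 25.1 kcal/mol barrier in electronic energy above the separated molecules at ωB97M-V/def2-TZVP//B3LYP-D3(BJ)/def2-SVP in the gas phase. The blind forecast of 33.0 kcal/mol for the barrier in electronic energy above the separated molecules at ωB97M-V/def2-TZVP//B3LYP-D3(BJ)/def2-SVP in the gas phase was 7.9 kcal/mol too high.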